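Note to self on this one, starting with the groups on and next to the reacting atoms, as drawn: `COC[C@@H:1]([CH3:4])[O:9][C:2](SC)=[S:7]>>COC[CH:1]=[CH2:4].CS[C:2](=[O:9])[SH:7]`. As drawn, from left to right, this step is a Chugaev elimination.

The reactant, with its labels, is `COC[C@@H:1]([CH3:4])[O:9][C:2](SC)=[S:7]`. Everything is built around the stereocentre C1. It carries one hydrogen, the methyl carbon C4, a methoxymethyl arm and the oxygen O9. O9 links C1 to the thiocarbonyl carbon C2. C2 holds the sulfur S7 through a double bond, and a methylthio group through a single bond. H4 is one of the three hydrogens on C4. The methoxymethyl arm and the methylthio group stay as they are, and none of their bonds is among those that change.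

Two bonds break, one forms, and three others change order. H4-C4 breaks and H4-S7 forms, which moves H4 from carbon to sulfur. C1-O9 breaks, and this cuts the molecule in two. At the saddle point the reacting atoms form a ring of six atoms: C4, H4, S7, C2, O9 and C1. C4-C1 rises to a double bond, giving the alkene `COC[CH:1]=[CH2:4]`: the stereocentre is gone, C1 keeps one hydrogen and the arm, and C4 keeps two hydrogens. O9-C2 rises to a double bond and C2-S7 drops to a single bond, giving `CS[C:2](=[O:9])[SH:7]`: C2 now bears a carbonyl oxygen, O9, and a thiol sulfur, S7, with the former H4 on it.

Counted from the reactant at its lowest located minimum: electronic energies, gas phase, geometries from B3LYP-D3(BJ)/def2-SVP throughout. From B3LYP-D3(BJ)/def2-SVP to B3LYP-D3(BJ)/def2-TZVP this step's barrier goes from 39.9 kcal/mol to 37.7 kcal/mol: by -2.2 kcal/mol. Its class, 94 steps computed alike, has a median of -1.6 kcal/mol for that change, with eight of ten from -2.3 kcal/mol to -1.0 kcal/mol: this step lies inside that span. A next step of this class computed alike: its barrier at B3LYP-D3(BJ)/def2-SVP plus the class's median, give or take 0.7 kcal/mol, is what to expect at B3LYP-D3(BJ)/def2-TZVP: it held in eight of ten or more of these steps. This step's own sum, 38.3 kcal/mol, misses its barrier at B3LYP-D3(BJ)/def2-TZVP by 0.6 kcal/mol: within the allowance; with nothing added the two barriers lie 2.2 kcal/mol apart; this step is itself among the 94 steps counted. With the geometries unchanged, a better level, ωB97M-V/def2-TZVP, gives this step a barrier of 45.8 kcal/mol.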